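`C[C:1](=[O:5])[C:6](c1cccnc1)=[C:4]=[O:2].CO[C:10]#[CH:9]>>CO[c:10]1[o:5][c:1](C)[c:6](-c2cccnc2)[c:4](=[O:2])[cH:9]1`

`C[C:1](=[O:5])[C:6](C(F)F)=[C:4]=[O:2].CO[C:10]#[CH:9]>>CO[c:10]1[o:5][c:1](C)[c:6](C(F)F)[c:4](=[O:2])[cH:9]1`

Taken from left to right as drawn, the one reaction is a [4+2] cycloaddition of an alpha-oxoketene with an alkyne to a 4H-pyran-4-one and so is the other.

In the 3-pyridyl member and the difluoromethyl member alike, the alkyne carries a methoxy group on C10 and a hydrogen on C9, and the alpha-oxoketene has a carbonyl carbon C1 that bears a methyl group, is double-bonded to O5 and is attached to C6. C6 is double-bonded to C4, and C4 is double-bonded to O2. The left-hand side of each reaction consists of these two separate molecules. The right-hand side is one molecule, a six-membered ring of O5, C1, C6, C4, C9 and C10, with O2 as the carbonyl oxygen on C4. Two bonds form that the left-hand side lacks: O5-C10 and C4-C9. With the ring written in localised bonds, O5-C1 drops to a single bond, C6-C4 drops to a single bond, C1-C6 rises to a double bond, and the triple bond C10-C9 is lost, with a double bond between the same two atoms in its place. The one group that is changed stands on C6: a 3-pyridyl group in the 3-pyridyl member, a difluoromethyl group in the difluoromethyl member. On each side, it therefore sits on an atom whose bonds change, and that atom is next to C4, an end of the new bond C4-C9.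

The same structures, those optimised at B3LYP-D3(BJ)/def2-SVP, are used at both levels; for both members the reaction energy is taken between the separate, relaxed molecules of the two sides, right-hand side less left-hand side; lower means further towards the negative; at 1.0 kcal/mol or less apart, two reaction energies are too close to call; the reaction energies compared are electronic ones, for the gas phase.

The 3-pyridyl member has a reaction energy of -71.7 kcal/mol at M06-2X/def2-TZVP, the difluoromethyl member one of -73.4 kcal/mol; the two differ by 1.7 kcal/mol, with the difluoromethyl member the lower.

At ωB97M-V/def2-TZVP the 3-pyridyl member shows a reaction energy of -73.0 kcal/mol, the difluoromethyl member one of -74.2 kcal/mol; the difference comes to 1.2 kcal/mol, and the lower value belongs to the difluoromethyl member.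

The difference, the difluoromethyl member's reaction energy less the 3-pyridyl member's, is what a formal exchange would cost or give: the difluoromethyl member's reaction forwards together with the 3-pyridyl member's backwards.

As the level changes, the 3-pyridyl member's reaction energy shifts by -1.3 kcal/mol, the difluoromethyl member's by -0.8 kcal/mol; with its sign, the difference is -1.7 kcal/mol before and -1.2 kcal/mol after the change, 0.5 kcal/mol apart.

In this class, where 333 pairs of 229 reactions are counted, signs aside, the median is 0.5 kcal/mol for a reaction energy's shift and 0.3 kcal/mol for a difference's change, and 0.6 kcal/mol bounds the change in eight pairs out of ten; 214 pairs can be ranked at M06-2X/def2-TZVP, and at ωB97M-V/def2-TZVP the ranking is unchanged in 202, reversed in none and lost, as too close, in 12; that count includes this pair.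

For one more pair from the class, the difference at M06-2X/def2-TZVP serves as the estimate at ωB97M-V/def2-TZVP, to within 0.6 kcal/mol eight times out of ten; in 202 of the 214 ranked pairs the lower member stays the same; one reaction energy alone shifts by 0.5 kcal/mol in the median, more than the 0.3 kcal/mol of a difference but short of double; what is measured is the change of level, not the error of either level.

The rule, applied to this pair, misses by 0.5 kcal/mol, within the 0.6 kcal/mol allowed; the ranking is the same both times: the difluoromethyl member lies lower at M06-2X/def2-TZVP and at ωB97M-V/def2-TZVP.

How often such an estimate holds was counted on some computed cases of the class; for further cases it may hold less often.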